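Question: how far along its path does the saddle point of this step lie, and where does that place the step among the others of its class?

Answer: the reaction as drawn is `Clc1cccc([C:9]2=[CH:7][CH2:8][C:3](=[O:2])[CH2:5]2)c1>>[O+:2]#[C-:3].Clc1cccc([C:9]([CH:7]=[CH2:8])=[CH2:5])c1`. Start with the groups on and next to the reacting atoms of the reactant `[O:2]=[C:3]1[CH2:8][CH:7]=[C:9](c2cccc(Cl)c2)[CH2:5]1`. C9 bears a phenyl ring with a chlorine meta to the point of attachment. The chlorine therefore stands on that ring and on no reacting atom. C7 bears one hydrogen and is joined to C9 by the drawn double bond, so the phenyl ring sits directly on that double bond. C5 and C8 are methylene carbons. C5 stands between C9 and C3, and C8 stands between C7 and C3. C3 is the carbonyl carbon, it bears O2 and no hydrogen, and it has C5 and C8 as its two carbon neighbours. The ketone is a five-membered ring of carbon atoms, and a methylene carbon separates its carbonyl group from its double bond on either side. The products are carbon monoxide, `[C-]#[O+]`, and the diene `C=CC(=C)c1cccc(Cl)c1`. As drawn, from left to right, this step is a cheletropic loss of carbon monoxide from a cyclic ketone to a diene.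

The account of the step runs through the bonds of C3. Two bonds break, C8-C3 and C5-C3, and these are the two bonds that hold C3 in the ring. C3 leaves with O2 as one new molecule, and C3-O2 rises to a triple bond. The four carbons left behind stay joined as an open chain, running C5, C9, C7, C8. Within that chain, C8-C7 rises to a double bond and C9-C5 rises to a double bond, while C7-C9 drops to a single bond. The drawn double bond of the ketone thus gives way to two double bonds at the two ends of the chain. C5 and C8 become the methylene ends of the diene, and C9 and C7 become its two inner carbons. One molecule goes in and two come out. Each hydrogen stays on its carbon from reactant to products, and the phenyl ring stays on C9 with its chlorine in the same place.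

At B3LYP-D3(BJ)/def2-SVP in the gas phase: electronic energies, counted from the minimum at the reactant end of the path; a bond's progress is the share made of its change in Wiberg bond order between the path's two ends. The barrier comes to 54.6 kcal/mol, the reaction energy to +31.3 kcal/mol. At the saddle point C8-C3 measures 2.17 Å (bond order 0.38) and C5-C3 measures 2.08 Å (bond order 0.44). The 333 steps of its class, computed alike, have a median of 58% for how far the two breaking bonds have come at the saddle point, and eight of ten lie between 56% and 60%; here it is 58% on the mean: this step lies inside that span. These steps split at their median reaction energy, +28.4 kcal/mol: the less uphill half has its saddle points at a median of 57%, the other half at 58%: within a point of each other: in this class the two halves do not part; this step is of the more uphill half. Three classes, computed alike and ordered by their median reaction energies, each with that median and, behind it, the median of how far the bonds have come at its saddle points: a diimide reduction of an alkyne, 67 steps: -89.5 kcal/mol, 15%; a propargyl Claisen-type [3,3]-sigmatropic rearrangement to an allene, 120 steps: -24.9 kcal/mol, 38%; this step's class, 333 steps: +28.4 kcal/mol, 58%. Eight of ten or more of the steps of this step's class keep within 2 points of its median; allow for as much on a next step of the class. For steps of this kind the more reliable ωB97M-V/def2-TZVP puts the reaction energy about 4 kcal/mol lower than B3LYP-D3(BJ)/def2-SVP does, which would make it about +27 kcal/mol for this step. At ωB97M-V/def2-TZVP the median reaction energy for this step's class would be about +24 kcal/mol in place of +28.4 kcal/mol.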